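`C[S@:5](=[O:3])[C@@:1](C)(c1ccc(F)cc1)[CH3:7]>>C[S:5][OH:3].C[C:1](c1ccc(F)cc1)=[CH2:7]`

`CC(C)[C@@:1](C)([CH3:7])[S@@:5](C)=[O:3]>>CC(C)[C:1](C)=[CH2:7].C[S:5][OH:3]`

Each of the two reactions drawn here, read from left to right, is a sulfoxide syn elimination.

Same core in the 4-fluorophenyl member and the isopropyl member: a sulfoxide in which S5 carries a methyl group, the oxygen O3 and the carbon C1. Besides S5, C1 bears a plain methyl group, the methyl carbon C7 and one further group. C7 holds the hydrogen H7. In both reactions H7 is handed from C7 to O3: H7-O3 forms, H7-C7 breaks, and C1-S5 breaks in the same step. C7-C1 rises to a double bond, and S5-O3 drops to a single bond.

One group differs: the further group on C1. In the 4-fluorophenyl member it is a benzene ring with fluorine para to the point of attachment; in the isopropyl member it is a branched three-carbon group, joined through the carbon that bears its two methyl groups. Either way it sits directly on C1, an atom that loses its bond to S5.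

Each reaction gives two products. One is common to both: methanesulfenic acid, with S5 bound to its methyl group and to O3, and O3 bound to the former H7. The other is an alkene with a methylene end at C7, its C1 carrying the remaining methyl group and the member's own group.

The barriers are given in electronic energy, all of them at B3LYP-D3(BJ)/def2-SVP; each structure is the one optimised in the gas phase, with the solvent model added by a single-point calculation; the two barriers have the same kind of zero: the reactant at its lowest located minimum; at 1.0 kcal/mol or less a gap counts as too close to call. For the 4-fluorophenyl member the barrier in the gas phase is 19.8 kcal/mol, for the isopropyl member it is 20.7 kcal/mol; with 0.9 kcal/mol between the two, the barriers are too close to call. The 4-fluorophenyl member's barrier stands at 20.6 kcal/mol and the isopropyl member's at 21.9 kcal/mol in a conductor-like polarizable continuum model of toluene; between the two lies a gap of 1.3 kcal/mol, the 4-fluorophenyl member being the lower. From the gas phase to the conductor-like model of toluene the 4-fluorophenyl member's barrier moves by +0.8 kcal/mol and the isopropyl member's by +1.2 kcal/mol; with its sign, as the isopropyl member's barrier less the 4-fluorophenyl member's, the gap reads +0.9 kcal/mol and then +1.3 kcal/mol: a move of 0.4 kcal/mol. Over 74 counted pairs, made of 69 reactions of this class, a barrier's move has a median size of 1.0 kcal/mol, a gap's move one of 0.3 kcal/mol, and eight of ten gaps move by no more than 0.8 kcal/mol; 59 of the pairs have a gap that is called in the gas phase: in the conductor-like model of toluene the order is kept in 54 of these, turned round in none and too close to call in 5; this pair is one of those counted. If a further pair of this class is in question, the gap in the gas phase stands for the gap in the conductor-like model of toluene, give or take 0.8 kcal/mol in eight cases of ten; against a gap's 0.3 kcal/mol, a barrier's own median move is 1.0 kcal/mol: twice as much or more; these numbers leave aside how near the continuum model comes to the truth. For this pair the gap's move is 0.4 kcal/mol: within the 0.8 kcal/mol that covers eight cases of ten; and an order that cannot be called in the gas phase is called in the conductor-like model of toluene: the lower barrier is the 4-fluorophenyl member's.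

How often such an estimate holds was counted on some computed cases of the class; for further cases it may hold less often.

The gas-phase barriers are better taken from ωB97M-V/def2-TZVP, which on the same geometries gives 34.3 kcal/mol for the 4-fluorophenyl member and 33.5 kcal/mol for the isopropyl member. In toluene, by the same solvent shifts as above, they become 35.1 kcal/mol for the 4-fluorophenyl member and 34.7 kcal/mol for the isopropyl member, so there the two barriers are too close to rank.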